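Reacting atoms as drawn in `N[O:2][C:9](=O)[C:6]#[CH:7]>>N[O:2][CH:7]=[C:6]=[C:9]=O`: O2 carries an amino group and is singly bonded to the carbonyl carbon C9, C9 also bears a double-bonded oxygen and links to C6, and C6 is triple-bonded to C7, the end of the alkyne, which carries one hydrogen. Sorted by what happens to the bonds, this step stands with steps that start from one molecule, from two public data sets, recomputed alike, in which likewise a carbon-oxygen bond forms, a carbon-oxygen bond breaks, a carbon-carbon single bond becomes a double bond and a carbon-carbon triple bond becomes a double bond. Membership goes by the changing bonds and by which of them share an atom, not by what else the molecule bears; the largest member has 8 non-hydrogen atoms. Note to self: the alkyne sits right next to the carbonyl, with C6 between C7 and C9, and these three are the only carbons in the molecule. O2-C7 forms, a new carbon-oxygen bond at the alkyne end, and C9-O2 breaks, so O2 ends up at the other end of the three-carbon chain. C6-C7 drops to a double bond and C9-C6 rises to a double bond. At the saddle point O2, C9, C6 and C7 form a ring of four atoms. The product `N[O:2][CH:7]=[C:6]=[C:9]=O` is an open chain of cumulated double bonds ending in the carbonyl oxygen: C7 now bears the aminooxy group and one hydrogen, C6 bears no substituent, and C9 bears only that oxygen. The geometries come from B3LYP-D3(BJ)/def2-SVP; the barriers, electronic energies in the gas phase, count from the minimum at the reactant end of the path. This step's barrier is 63.5 kcal/mol at B3LYP-D3(BJ)/def2-SVP and 67.9 kcal/mol at ωB97M-V/def2-TZVP: it moves by +4.4 kcal/mol. Of its class 34 steps are computed alike: for them that move has a median of +0.1 kcal/mol, and eight of ten lie between -0.8 kcal/mol and +3.0 kcal/mol: this step lies over the upper end of that span. The class's median move is small, +0.1 kcal/mol, so it is the allowance that counts; take the barrier at B3LYP-D3(BJ)/def2-SVP of a next step computed alike and add the median of its class; the barrier at ωB97M-V/def2-TZVP should lie within 2.9 kcal/mol of that: in the class itself that held for eight of ten or more of the steps. Taken as it is, this step's barrier at B3LYP-D3(BJ)/def2-SVP misses the one at ωB97M-V/def2-TZVP by 4.4 kcal/mol; with the median added the sum reads 63.6 kcal/mol and misses by 4.3 kcal/mol: outside the allowance. This step is one of the 34 steps counted.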